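`C[N:5](C)Cc1ccco1.C=C[CH2:7][Cl:4]`

Which bonds change when a tertiary amine meets allyl chloride, how high is the barrier, and where on the path does the transition state lie?

The nitrogen N5 bears two methyl groups and a methylene group that links it to a furan ring, a five-membered ring with one oxygen atom. The carbon C7 is a methylene carbon that bears the chlorine Cl4 on one side and a vinyl group on the other. In the amine, N5 has three carbon neighbours and no formal charge. The step as drawn is `C[N:5](C)Cc1ccco1.C=C[CH2:7][Cl:4]>>C=C[CH2:7][N+:5](C)(C)Cc1ccco1.[Cl-:4]`. On the right, N5 has four carbon neighbours and a formal positive charge, and Cl4 stands alone as chloride with a formal negative charge. So N5-C7 forms and C7-Cl4 breaks, while the vinyl group and the furan ring stay as drawn. As drawn, from left to right, this step is a Menshutkin reaction (an amine with an alkyl halide).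

From these structures one would expect N5 to attack C7 from the back side as C7-Cl4 lengthens. The forecaster reasoned that the two bond changes would run in a single stage. It reasoned that the forming N5-C7 bond should lead, since the medium would not yet have fully stabilised the departing chloride. The forecaster expected a central transition state. The forecaster argued that the vinyl group beside C7 should favour the displacement, and that chloride should be a decent leaving group. It thought the furan ring should lower the nucleophilicity of N5 only slightly. It reasoned that the medium should lower the barrier, but that creating charge from a neutral complex should still exact a penalty.

The path itself comes next. The level is B3LYP-D3(BJ)/ma-def2-SVP (with p functions on hydrogen) in a conductor-like polarizable continuum model of acetonitrile and the energies are given in electronic energy, unless something else is named; a barrier is counted from the complex of the two partners; the geometries were optimised in that medium too. The charges are IAO charges and the bond orders are of Wiberg's kind, in the IAO basis. The atoms to watch are N5, C7 and Cl4: at 24% of the stretch of the path in which the bonds change the electronic energy at B3LYP-D3(BJ)/ma-def2-SVP (with p functions on hydrogen) in a conductor-like polarizable continuum model of acetonitrile is 5.3 kcal/mol above the complex of the two partners, with N5-C7 at 2.51 Å (bond order 0.14), C7-Cl4 at 2.19 Å (0.60).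

Where does the transition state lie? The transition state comes at 33% of the stretch of the path in which the bonds change. The blind forecast that the transition state would be central does not hold: judged by how far the bond changes have come at the transition state, 34% on average (under 40% early, over 60% late), the transition state is early; the per cent of the stretch says where it lies on the way, which is another measure.

How high is the barrier? The calculation arrives at a barrier of 13.9 kcal/mol in electronic energy above the complex of the two partners at ωB97M-V/def2-TZVP//B3LYP-D3(BJ)/ma-def2-SVP (with p functions on hydrogen) in a conductor-like polarizable continuum model of acetonitrile. Beside it stands a barrier of 5.8 kcal/mol in electronic energy above the complex of the two partners at B3LYP-D3(BJ)/ma-def2-SVP (with p functions on hydrogen) in a conductor-like polarizable continuum model of acetonitrile. The blind forecast of 22.0 kcal/mol for the barrier in electronic energy above the complex of the two partners at B3LYP-D3(BJ)/ma-def2-SVP (with p functions on hydrogen) in a conductor-like polarizable continuum model of acetonitrile came out 16.2 kcal/mol too high.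

Do the two bonds change in one go or one after the other? The blind forecast that the path would run in one stage holds: along the path the bonds change in one stage. Where on the stretch does each bond reach its midpoint? N5-C7 is half changed at 60% of the stretch of the path in which the bonds change, and C7-Cl4 is half changed at 36% of that stretch. On the sequence of the two, the blind forecast that N5-C7 would change before C7-Cl4 along the path has the numbers leaning against it: they put C7-Cl4 ahead, though not by enough on every measure for a firm call.

Now to N5-C7 and C7-Cl4 again: at 74% of the stretch of the path in which the bonds change the electronic energy at B3LYP-D3(BJ)/ma-def2-SVP (with p functions on hydrogen) in a conductor-like polarizable continuum model of acetonitrile is 4.1 kcal/mol below the complex of the two partners, with N5-C7 at 1.96 Å (bond order 0.61), C7-Cl4 at 2.73 Å (0.11). At 74% of that stretch the path is not yet at its end: the energy there lies 22.9 kcal/mol above the minimum at the product end of the path. The step has a reaction energy in electronic energy between the minima at the two ends of the path at B3LYP-D3(BJ)/ma-def2-SVP (with p functions on hydrogen) in a conductor-like polarizable continuum model of acetonitrile that comes to -27.0 kcal/mol.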